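I start with what is drawn. One partner is `C[C:2]#[N:3]`: a methyl group on C2, and C2 triply bonded to N3. The other is `[NH2:5]/[CH:7]=[CH:4]\O`. Its C4 carries a hydroxyl group and is doubly bonded to C7. C7 carries the amino nitrogen N5, and H5 is one of the hydrogens on N5.

Now the product, `[H]/[N:3]=[C:2](/C)[CH:4](O)/[CH:7]=[N:5]/[H]`. C2-C4 forms. N3-H5 forms. N5-H5 breaks. The drawing also shows that C2-N3 drops to a double bond, that C4-C7 drops to a single bond and that N5-C7 rises to a double bond. I count the reacting atoms: C2, N3, H5, N5, C7, C4. They form a ring of six atoms at the transition state.

What would one expect from this alone? The forecaster reasoned that the lone pair on N5 pushes electron density through the double bond onto C4. It thought that the nitrile takes such an attack poorly, and that the methyl group on C2 gives it no help. The forecaster judged that the hydroxyl group on C4 makes that carbon a weaker nucleophile than it could be. With no medium to steady a developing charge, the barrier was expected to be costly. On timing, the forecaster argued that the carbon-carbon bond should go first. It reasoned that N3 would become basic enough to take H5 only once negative character had built up on it. The forecaster pictured an addition phase and then a proton-shift phase along one path, that is, two stages through a single transition state. The transition state itself was expected to lie midway.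

Now I walk the path. I need conventions. For energies: unless something else is named, an energy here is an electronic energy at B3LYP-D3(BJ)/def2-SVP in the gas phase, and a barrier is counted from the complex of the two partners. For bonds: by bond order is meant the Wiberg bond order in the IAO basis.

I look at the ring on the reactant side, at the carbon-carbon gap and at where H5 sits. In the calculation, at 25% of the stretch of the path in which the bonds change the electronic energy at B3LYP-D3(BJ)/def2-SVP in the gas phase is 18.0 kcal/mol above the complex of the two partners, with C2-C4 at 2.38 Å (bond order 0.10), N3-H5 at 1.69 Å (0.13), N5-H5 at 1.04 Å (0.78).

Next question: where is the top? The transition state comes at 52% of the stretch of the path in which the bonds change. On its position: the blind forecast that the transition state would be central holds: judged by how far the bond changes have come, the transition state is central.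

How high is it? The path's own summit is a 31.2 kcal/mol barrier in electronic energy above the complex of the two partners at B3LYP-D3(BJ)/def2-SVP in the gas phase. The single-point check on the same geometry yields a 37.3 kcal/mol barrier in electronic energy above the complex of the two partners at ωB97M-V/def2-TZVP//B3LYP-D3(BJ)/def2-SVP in the gas phase. As for the height, the blind forecast of 31.0 kcal/mol for the barrier in electronic energy above the complex of the two partners at B3LYP-D3(BJ)/def2-SVP in the gas phase lies 0.2 kcal/mol under the calculated value and counts as a hit.

I move on to the product side and look at the same three bonds, with an eye on which nitrogen H5 belongs to. There, at 74% of the stretch of the path in which the bonds change the electronic energy at B3LYP-D3(BJ)/def2-SVP in the gas phase is 20.1 kcal/mol above the complex of the two partners, with C2-C4 at 1.88 Å (bond order 0.68), N3-H5 at 1.04 Å (0.79), N5-H5 at 1.71 Å (0.12).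

Which bond goes when? I take each bond's midpoint of change. C2-C4 reaches half of its change at 56% of the stretch of the path in which the bonds change. N3-H5 reaches half of its change at 51% of that stretch, and N5-H5 reaches half of its change at 51% of that stretch. Concerning the sequence, the blind forecast that C2-C4 would change before N3-H5 along the path stays open: the calculation does not settle it.

One matter remains, the number of phases. The forecast that the path would run in two stages does not hold: the path runs in one stage.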